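Which alkyne carbon bonds to sulfur when `Fc1c(F)c(F)c(C#[N+][S-])c(F)c1F` meets `CC#CBr`, and what happens on the way there?

Let us begin with what the drawings give us. In `Fc1c(F)c(F)c([C:4]#[N+:6][S-:3])c(F)c1F` the reacting chain runs C4, N6, S3. C4 carries the pentafluorophenyl ring, N6 has a formal positive charge, and S3 has a formal negative charge. In `C[C:1]#[C:7]Br` a triple bond joins C1 and C7. C1 carries the methyl group and C7 carries the bromine. The drawn product is a five-membered ring of sulfur, nitrogen and three carbons.

Each end of the chain must therefore bond to one alkyne carbon, and there are two ways to pair them. One way round goes by the name bromo-bearing carbon at sulfur. Its new bonds are C4-C1 and S3-C7, as in `Fc1c(F)c(F)c([C:4]#[N+:6][S-:3])c(F)c1F.C[C:1]#[C:7]Br>>C[c:1]1[c:4](-c2c(F)c(F)c(F)c(F)c2F)[n:6][s:3][c:7]1Br`. The other way round goes by the name bromo-bearing carbon at carbon. Its new bonds are C4-C7 and S3-C1, as in `Fc1c(F)c(F)c([C:4]#[N+:6][S-:3])c(F)c1F.C[C:1]#[C:7]Br>>C[c:1]1[s:3][n:6][c:4](-c2c(F)c(F)c(F)c(F)c2F)[c:7]1Br`. The two products differ in what stands next to what. In `C[c:1]1[c:4](-c2c(F)c(F)c(F)c(F)c2F)[n:6][s:3][c:7]1Br` the methyl group stands on the ring carbon beside C4, and the bromine stands on the ring carbon bonded to sulfur. In `C[c:1]1[s:3][n:6][c:4](-c2c(F)c(F)c(F)c(F)c2F)[c:7]1Br` the bromine stands on the ring carbon beside C4, and the methyl group stands on the ring carbon bonded to sulfur.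

Someone holding only these drawings could reason as our forecaster did. The forecaster reasoned that the soft sulfur end would seek the alkyne carbon poorer in electrons. It reasoned that bromine would polarise the triple bond and make C7 that carbon. The forecaster thought that the methyl group would push electron density onto C1 and make it the better partner for C4, but this premise is probably mistaken, since a methyl group usually pushes a triple bond's electron density towards the far carbon, here C7. The forecaster judged that bromine beside the pentafluorophenyl ring would get in its way. The forecaster reasoned that the methyl group would be the smaller neighbour for that ring. The forecaster expected that the bromo-bearing carbon at sulfur path would have the lower barrier, and it guessed a definite size for the gap.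

What follows is electronic energy at ωB97M-V/def2-TZVP on geometries from B3LYP-D3(BJ)/def2-SVP in the gas phase wherever nothing else is named, with each barrier counted from the separated molecules. On the ordering of the two paths, the blind forecast that the bromo-bearing carbon at sulfur path would have the lower barrier does not hold: the barrier in electronic energy above the separated molecules at ωB97M-V/def2-TZVP//B3LYP-D3(BJ)/def2-SVP in the gas phase on the bromo-bearing carbon at carbon path, 10.7 kcal/mol, is lower than that on the bromo-bearing carbon at sulfur path, 13.5 kcal/mol. The blind forecast of 2.5 kcal/mol for the gap by which the bromo-bearing carbon at sulfur path would lie below the other, both barriers taken in electronic energy above the separated molecules at ωB97M-V/def2-TZVP//B3LYP-D3(BJ)/def2-SVP in the gas phase, came out 5.3 kcal/mol too large.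

Now let us look at the reacting atoms at each saddle point. The optimised structure shows 2.41 Å for C4-C1 and 2.67 Å for S3-C7 at the transition state of the bromo-bearing carbon at sulfur path. The bond orders are of Wiberg's kind, in the IAO basis, at B3LYP-D3(BJ)/def2-SVP. Read through those bond orders, S3-C7 and C4-C1 are about equally far along at the transition state of the bromo-bearing carbon at sulfur path. The rival saddle point has 2.36 Å for C4-C7 and 2.75 Å for S3-C1 at the transition state of the bromo-bearing carbon at carbon path. At the transition state of the bromo-bearing carbon at carbon path, S3-C1 and C4-C7 are about equally far along.

With both transition states in view, the barrier in electronic energy above the separated molecules at ωB97M-V/def2-TZVP//B3LYP-D3(BJ)/def2-SVP in the gas phase of the bromo-bearing carbon at sulfur path lies 2.8 kcal/mol above that of the bromo-bearing carbon at carbon path. In the calculation, the bromo-bearing carbon at carbon path is favoured over the bromo-bearing carbon at sulfur path, of the paths computed.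

What sets the two transition states apart? Begin with how far the forming bonds have come. The mean share of their change in bond order that the two forming bonds have made at the transition state of the bromo-bearing carbon at carbon path, 17%, and that at the transition state of the bromo-bearing carbon at sulfur path, 18%, are about the same. Next comes the balance between the two forming bonds, where the synchronicity at the transition state of the bromo-bearing carbon at carbon path, 0.96, is larger than that at the transition state of the bromo-bearing carbon at sulfur path, 0.90. On position along the path, the transition state is early in both paths.

At the end of each path stand the two products, and here the reaction energy in electronic energy between the separate, relaxed molecules of the two sides at ωB97M-V/def2-TZVP//B3LYP-D3(BJ)/def2-SVP in the gas phase on the bromo-bearing carbon at carbon path, -93.4 kcal/mol, is lower than that on the bromo-bearing carbon at sulfur path, -91.5 kcal/mol. One further reading comes from the method behind the geometries, where the barrier in electronic energy above the separated molecules at B3LYP-D3(BJ)/def2-SVP in the gas phase on the bromo-bearing carbon at carbon path, 7.6 kcal/mol, is lower than that on the bromo-bearing carbon at sulfur path, 10.1 kcal/mol.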